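Question: what does the step `[CH:2]#[N+:9][S-:7].CC[C:3](C1CC1)=[O:6]>>CC[C@:3]1(C2CC2)[S:7][N:9]=[CH:2][O:6]1` do, bond by bond, and what does it cost?

Answer: start with the frontier orbitals of the two molecules, where partner A is `[CH:2]#[N+:9][S-:7]`, which bears C2, S7 and N9, and partner B is `CC[C:3](=[O:6])C1CC1`, which bears C3 and O6. In the calculation, partner A has the HOMO of partner A at -6.3 eV at B3LYP-D3(BJ)/def2-SVP and the LUMO of partner A at -0.7 eV at B3LYP-D3(BJ)/def2-SVP. Partner B has the HOMO of partner B at -6.7 eV at B3LYP-D3(BJ)/def2-SVP and the LUMO of partner B at -0.5 eV at B3LYP-D3(BJ)/def2-SVP. Which pairing of an occupied with an empty orbital has the narrower gap? The gap from the HOMO of partner B to the LUMO of partner A at B3LYP-D3(BJ)/def2-SVP, 6.1 eV, is larger than the gap from the HOMO of partner A to the LUMO of partner B at B3LYP-D3(BJ)/def2-SVP, 5.8 eV.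

Now the structures. In partner A, C2 carries a hydrogen and is triply bonded to N9, which carries a formal positive charge, and N9 is bonded to S7, which carries a formal negative charge. In partner B, C3 carries an ethyl group and a cyclopropyl group and is double-bonded to O6. Two bonds form: C2-O6 and S7-C3. The product is a five-membered ring. O6-C3 drops to a single bond, and C2-N9 is drawn as a double bond in the product. As drawn, from left to right, this step is a 1,3-dipolar cycloaddition of a nitrile sulfide to a carbonyl group.

How long are the two new bonds at the saddle point, and how far has each come? The optimised structure has C2-O6 at 1.89 Å and S7-C3 at 2.73 Å at the transition state. The finished ring has C2-O6 measuring 1.36 Å at the product end of the path and S7-C3 measuring 1.90 Å. For the progress of each bond, by bond order is meant the Wiberg bond order in the IAO basis, by charge the IAO charge, at B3LYP-D3(BJ)/def2-SVP. On that measure, C2-O6 has covered 33% of the way to its product bond order at the transition state, and S7-C3 has covered 31% of the way to its product bond order. The two multiple bonds stand at a bond order of 2.26 for C2-N9 and a bond order of 1.49 for O6-C3. Which of the two new bonds has come further? At the transition state, C2-O6 and S7-C3 are about equally far along, with a synchronicity of 0.96 at the transition state. Where does this point lie between reactants and product, and what is the shape of the path? The transition state is early, and the path runs in one stage.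

Which motion carries the system across the saddle point? The structure has a single imaginary frequency of 396i cm-1, and of the stretching of the two forming bonds in the imaginary mode, C2-O6 makes up 82%.

How high is the climb? For the energies, unless something else is named, an energy here is an enthalpy at ωB97M-V/def2-TZVP on geometries from B3LYP-D3(BJ)/def2-SVP in the gas phase, and a barrier is counted from the separated molecules. The step requires a barrier of 10.7 kcal/mol in enthalpy above the separated molecules at ωB97M-V/def2-TZVP//B3LYP-D3(BJ)/def2-SVP in the gas phase.

What does it cost, in electronic energy, to bend each partner into shape, and what does their contact return? The 18.5 kcal/mol of electronic energy to distort partner A, the 7.3 kcal/mol of electronic energy to distort partner B and the electronic interaction energy of -18.9 kcal/mol between them add up to the barrier of 6.9 kcal/mol in electronic energy above the separated molecules at B3LYP-D3(BJ)/def2-SVP in the gas phase.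

Where does the step end? Its balance is a -34.5 kcal/mol reaction energy in enthalpy between the separate, relaxed molecules of the two sides at ωB97M-V/def2-TZVP//B3LYP-D3(BJ)/def2-SVP in the gas phase.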